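In `COC(=O)[c:2]1c(=O)o[cH:9][cH:3][cH:5]1.c1cc([CH:6]=[CH2:1])cs1>>COC(=O)[C@@:2]12C(=O)O[C@@H:9]([CH:3]=[CH:5]1)[CH2:1][C@H:6]2c1ccsc1`, two bonds have to be made, the new bond C2-C6 and the new bond C9-C1. As drawn, from left to right, this step is a Diels-Alder reaction of a 2-pyrone with an alkene. On the left stand two molecules. The pyrone is a six-membered ring of five carbons and one oxygen; going round it, the atoms are the ring oxygen, the lactone carbonyl carbon, C2, C5, C3 and C9, and C9 closes the ring on the oxygen. Written with localised double bonds, this ring has C2-C5 and C3-C9 as its carbon-carbon double bonds. C2 bears a methyl ester group, and C5, C3 and C9 carry one hydrogen each. The alkene is a vinyl group on a thiophene ring, attached at a ring carbon that has no bond to sulfur. Its inner carbon, C6, bears that ring and one hydrogen; its outer carbon, C1, is a methylene end. On the right stands one molecule, a bicyclic lactone. C2 and C9 are its bridgeheads, linked by three bridges of two atoms each: C5 and C3; C6 and C1; the lactone carbonyl carbon and the ring oxygen. C2-C5 drops to a single bond, C3-C9 drops to a single bond and C6-C1 drops to a single bond, while C5-C3 rises to a double bond. No bond between two atoms disappears altogether. C2 now has four carbon neighbours: the ester carbon, the lactone carbonyl carbon, C5 and C6. C9 is bonded to the ring oxygen, C3, C1 and one hydrogen, and C6 to C1, C2, the thiophene ring and one hydrogen. The product as drawn has stereocentres at C2, C6 and C9. The comparison is of electronic energies in the gas phase; the geometries come from B3LYP-D3(BJ)/def2-SVP and stay the same at both levels; each reaction energy is taken between the separate, relaxed molecules of the two sides. For this step the calculation gives a reaction energy of -11.9 kcal/mol at B3LYP/def2-SVP and of -24.6 kcal/mol at B3LYP-D3(BJ)/def2-SVP: the reaction energy shifts by -12.7 kcal/mol. Among the 317 steps counted for this class, the same change of level shifts the reaction energy by -10.4 kcal/mol in the median, by -12.2 kcal/mol to -8.8 kcal/mol in eight of ten; among those counted, this step lies under that span. Given a further step of the class, the class's rule gives that step's reaction energy at B3LYP-D3(BJ)/def2-SVP as the one at B3LYP/def2-SVP less 10.4 kcal/mol, usually to within 1.8 kcal/mol (how far that span reaches from its median); it is the shift's spread that the margin measures: how near either level comes to the true value is another matter. For this step the rule yields -11.9 kcal/mol less 10.4 kcal/mol, that is -22.3 kcal/mol; the calculation at B3LYP-D3(BJ)/def2-SVP has -24.6 kcal/mol, 2.3 kcal/mol away, outside the margin.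

How often such an estimate holds was counted on some computed cases of the class; for further cases it may hold less often.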